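`[BH3-:4][NH3+:5].Cc1ccc([C:1](C(F)(F)F)=[O:9])cc1`

Which bonds have to be made and broken between H4, H5, C1, O9, B4 and N5? Read them off the reaction as drawn: `[BH3-:4][NH3+:5].Cc1ccc([C:1](C(F)(F)F)=[O:9])cc1>>[BH2:4][NH2:5].Cc1ccc([C@@H:1](C(F)(F)F)[OH:9])cc1`. As drawn, from left to right, this step is a transfer of two hydrogens from an amine borane to a carbonyl group.

Start on the left, with the amine borane. It is a boron atom, B4, joined to a nitrogen atom, N5. B4 carries the formal minus charge and three hydrogens, and H4 is one of them. N5 carries the formal plus charge and three hydrogens of its own, and H5 is one of those. The other four hydrogens have no label, and you can see that they stay where they are.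

What about the partner? It is a ketone. Its carbonyl carbon, C1, carries a trifluoromethyl group and a benzene ring, and that six-membered ring has a methyl group at the position opposite C1. O9 is the carbonyl oxygen, double-bonded to C1, and it carries no hydrogen.

Now, where does each named hydrogen go? H4 goes from boron to carbon: B4-H4 breaks and H4-C1 forms. H5 goes from nitrogen to oxygen: H5-N5 breaks and H5-O9 forms. So two bonds form and two break, and in the same step C1-O9 drops to a single bond.

What do you have on the right? C1 now bears the former H4, and O9 is a hydroxyl oxygen bearing the former H5. That gives C1 four different groups, and it is drawn with one configuration. B4 and N5 each bear two hydrogens, and neither carries a formal charge.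

On geometries from B3LYP-D3(BJ)/def2-SVP throughout: electronic energies in the gas phase, with barriers from the complex of the two partners. Counted from the separated molecules this step's barrier at M06-2X/def2-TZVP is 1.4 kcal/mol: the two first bind to a complex 8.3 kcal/mol below them, and it is from that complex that the climb to the saddle point starts; so the barriers here count from it. This step's barrier is 9.7 kcal/mol at M06-2X/def2-TZVP and 11.6 kcal/mol at ωB97M-V/def2-TZVP: it moves by +1.9 kcal/mol. Its class, 155 steps computed alike, has a median of +2.3 kcal/mol for that change, with eight of ten from +1.7 kcal/mol to +2.9 kcal/mol: this step lies inside that span. In eight of ten or more of these steps the class's median, added to the barrier at M06-2X/def2-TZVP, gave the barrier at ωB97M-V/def2-TZVP to within 0.6 kcal/mol: on a next step of the class computed alike allow for that much. For this step too the sum came within the allowance: 12.0 kcal/mol, 0.4 kcal/mol from its barrier at ωB97M-V/def2-TZVP; with nothing added the two barriers lie 1.9 kcal/mol apart; this step is one of the 155 steps counted.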